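What does it cost to join a pyrrole ring carbon to the carbon of an iminium ion? The reaction as drawn is `COc1ccc(/[NH+:2]=[CH:4]/c2oc3cc(OC)cc(OC)c3c2C)cc1.C[c:5]1[cH:8]cc[nH:6]1.O=P([O-])(Oc1ccccc1)Oc1ccccc1>>COc1ccc([NH:2][C@H:4](c2oc3cc(OC)cc(OC)c3c2C)[C@H:8]2C=C[NH+:6]=[C:5]2C)cc1.O=P([O-])(Oc1ccccc1)Oc1ccccc1`. The change drawn is an addition of an indole or pyrrole to an iminium ion, with a phosphate beside both.

In the substrate, N2 bears the positive charge, a methoxyphenyl group and a double bond to C4. C4 carries one hydrogen and a benzofuran ring system, which has a methyl group on the ring carbon next to the point of attachment. In the pyrrole, C5 carries the methyl group and lies between N6 and C8, and C8 carries a hydrogen. The diphenyl phosphate is drawn the same on both sides.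

One bond forms, C4-C8, and none breaks. In the product, N2-C4 drops to a single bond, and so does C8-C5, while C5-N6 becomes a double bond. The positive charge now stands on N6, and C8 has become a saturated ring carbon with its hydrogen.

How close are C4 and C8 at the saddle, and how far has each bond changed there? The optimised structures show C4-C8 of length 1.86 Å in the transition state, beside C4-C8 of length 1.61 Å at the product end. GFN2-xTB supplied the Wiberg bond orders. The new link has a C4-C8 bond order of 0.54 in the transition state. The substrate side shows an N2-C4 bond order of 1.23. The pyrrole ring shows a C8-C5 bond order of 1.16 and a C5-N6 bond order of 1.47.

How high is the saddle point, and where does the step finish? Barriers count from the reactant-side minimum, as gas-phase electronic energy, except where stated; in that minimum the molecules lie together as a single complex. The origin of both geometries and energies is OrbMol v2, a neural network potential. The calculation puts the step at a barrier that comes to 17.8 kcal/mol. It closes with a reaction energy that comes to 15.9 kcal/mol from the first minimum to the last, the products staying together as an ion pair. One starting conformer lies behind the barrier. The potential was trained to match ωB97M-V in def2-TZVPD. A correction fitted to DFT on like steps raised the energy of the saddle point by four tenths of a kcal/mol.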